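`C[c:7]1[n:1][n:4][cH:11][n:3][n:8]1.C[CH:5]=[CH2:10]>>C[C@:7]12[N:1]=[N:4][C@H:11]([N:3]=[N:8]1)[CH2:10][C@@H:5]2C`

`C[c:7]1[n:1][n:4][cH:11][n:3][n:8]1.CNC(=O)[CH:5]=[CH2:10]>>CNC(=O)[C@@H:5]1[C@@:7]2(C)[N:1]=[N:4][C@H:11]([N:3]=[N:8]2)[CH2:10]1`

The two reactions shown share their class: either one, taken from left to right as drawn, is a Diels-Alder reaction of an azine with an alkene or allene.

Both reactions have the same partner on the left-hand side, a methyltetrazine whose six-membered ring holds four nitrogen atoms and two carbon atoms. Its ring runs C7, N1, N4, C11, N3, N8; C7 carries a methyl group and C11 a hydrogen. The other left-hand partner is an alkene with a terminal methylene carbon C10 double-bonded to C5: propene in the methyl member, and in the methylcarbamoyl member the acrylamide whose nitrogen bears a methyl group. The right-hand side of each reaction is one bicyclic molecule with C7 and C11 as bridgeheads, joined by three two-atom bridges: N1-N4, N8-N3 and C5-C10. C7-C5 and C11-C10 are the two new bonds. C5-C10 drops to a single bond. C7-N1, C7-N8, N3-C11 and N4-C11 drop to single bonds, while N1-N4 and N8-N3 rise to double bonds. The group that changes is the one on C5: methyl in the methyl member, and methylcarbamoyl, attached through its carbonyl carbon, in the methylcarbamoyl member. On each side it stands directly on C5, an atom whose bonds change: on the left on the alkene carbon, on the right on the bridge carbon bonded to C7 and C10.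

Lower means more negative or less positive, and a lower member is named only where the two differ by more than 1.0 kcal/mol; the four numbers rest on the structures optimised in the gas phase; one definition serves both members: right-hand side less left-hand side, taken between the separate, relaxed molecules of the two sides; neither the kind of energy nor the level changes: each number is an electronic reaction energy at B3LYP-D3(BJ)/def2-SVP. The reaction energies in the gas phase are -22.6 kcal/mol (the methyl member) and -22.9 kcal/mol (the methylcarbamoyl member); with a difference of 0.3 kcal/mol no lower member is named. The methyl member has a reaction energy of -22.3 kcal/mol in a conductor-like polarizable continuum model of toluene, the methylcarbamoyl member one of -21.0 kcal/mol; the methyl member's reaction energy is the lower of the two, by 1.3 kcal/mol. The difference, the methylcarbamoyl member's reaction energy less the methyl member's, is what a formal exchange would cost or give: the methylcarbamoyl member's reaction forwards together with the methyl member's backwards. The methyl member's reaction energy shifts by +0.3 kcal/mol between the gas phase and the conductor-like model of toluene; the methylcarbamoyl member's shifts by +1.9 kcal/mol; the difference reads -0.3 kcal/mol in the gas phase and +1.3 kcal/mol in the conductor-like model of toluene and so changes by 1.6 kcal/mol. For this class the count runs over 319 pairs, which draw on 277 reactions: one reaction energy shifts by 0.9 kcal/mol and a pair's difference by 0.4 kcal/mol (median sizes); in eight pairs out of ten the difference changes by 0.7 kcal/mol at most; a lower member is named in the gas phase in 233 pairs; in the conductor-like model of toluene that member stays lower in 217, gives way in none, and the call is too close in 16; this pair was itself counted for the class. In the case of one more pair from this class, no correction is applied: the difference in the gas phase is taken over in the conductor-like model of toluene, and eight times out of ten that misses by 0.7 kcal/mol or less; of the 233 ranked pairs the ranking survives in 217; single reaction energies are shifted at least twice as much, 0.9 kcal/mol against 0.4 kcal/mol in the median; agreement between the two settings is counted; the accuracy of the continuum model is a separate matter. This pair's own difference changes by 1.6 kcal/mol between the two settings, outside the rule's 0.7 kcal/mol; the call is too close in the gas phase; in the conductor-like model of toluene the lower reaction energy belongs to the methyl member.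

How often such an estimate holds was counted on some computed cases of the class; for further cases it may hold less often.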